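`C[C:7]#[N+:2][C-:4](c1cccc(C#N)c1)[CH:1]=[CH2:5]`

The bonds at stake are C7-C5, C4-C1, C7-N2, C1-C5 and C4-N2, all of them in `C[C:7]#[N+:2][C-:4](c1cccc(C#N)c1)[CH:1]=[CH2:5]>>C[C:7]1=[N:2][C:4](c2cccc(C#N)c2)=[CH:1][CH2:5]1`. As drawn, from left to right, this step is a 1,5-electrocyclisation of a C-vinyl nitrile ylide.

What is the starting molecule? It is the open chain `[CH2:5]=[CH:1][C-:4]([N+:2]#[C:7]C)c1cccc(C#N)c1`. C7 is triply bonded to N2, N2 is singly bonded to C4, C4 is singly bonded to C1, and C1 is doubly bonded to the terminal atom C5. As drawn, N2 bears a formal positive charge and C4 a formal negative charge.

What is the product? It is `C[C:7]1=[N:2][C:4](c2cccc(C#N)c2)=[CH:1][CH2:5]1`, and it bears no formal charges. Its ring has five members: one nitrogen atom and four carbon atoms. Going round that ring, the atoms stand in the sequence C7, N2, C4, C1, C5, and C5 is joined back to C7. The ring holds two double bonds, one between carbon and nitrogen and one between two carbon atoms.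

Which bonds change as drawn? C7-C5 forms, and this new bond joins the two ends of the chain, so the ring closes. It is the one bond made in this step, and none of the bonds among these atoms is lost outright. C4-C1 rises to a double bond. C1-C5 drops to a single bond. C7-N2 is drawn as a triple bond in the reactant and as a double bond in the product. C4-N2 is drawn as a single bond on both sides. No hydrogen atom moves.

What do the reacting atoms carry? C7 bears a methyl group, which stays on it in the product, next to N2 and C5. C4 bears a phenyl ring, and that ring has a cyano group at its meta position; the cyano group stands apart from the bonds that change. C1 carries one hydrogen atom. C5 is a methylene end with two hydrogen atoms, and in the product it is the ring methylene between C7 and C1. N2 carries no group of its own.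

Where on its path does the saddle point of this step lie, and where does that place it among the steps of its class?

At B3LYP-D3(BJ)/def2-SVP in the gas phase: electronic energies, counted from the minimum at the reactant end of the path; a bond's progress is the share made of its change in Wiberg bond order between the path's two ends. This step's barrier is 11.5 kcal/mol and its reaction energy -43.0 kcal/mol. At the saddle point C7-C5 measures 2.42 Å (bond order 0.30).

The 66 steps of its class, computed alike, have a median of 25% for how far the forming bond has come at the saddle point, and eight of ten lie between 24% and 25%; here it is 24%: this step lies at the lower edge of that span, within a point of its end. These steps split at their median reaction energy, -42.9 kcal/mol: the more downhill half has its saddle points at a median of 24%, the other half at 25%: within a point of each other: in this class the two halves do not part; this step is of the more downhill half. Its class beside two others computed alike, in the order of their median reaction energies; each gives that median and the median of how far the bonds have come at the saddle points: this step's class, 66 steps: -42.9 kcal/mol, 25%; a 1,3-dipolar cycloaddition of an azimine to an alkene, 202 steps: -29.3 kcal/mol, 39%; a loss of carbon dioxide from a 1,3,4-oxadiazol-2(3H)-one to a nitrile imine, 89 steps: +38.3 kcal/mol, 70%. A next step of this step's class has one point to allow for around the class's median: eight of ten or more of its steps keep within that. B3LYP-D3(BJ)/def2-SVP puts this step's reaction energy too high: on the same geometries ωB97M-V/def2-TZVP gives -52.4 kcal/mol. At ωB97M-V/def2-TZVP the median reaction energy for this step's class would be about -51 kcal/mol in place of -42.9 kcal/mol.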